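`c1cc(C2CCCC2)[c:1]([N:4]=[N+:9]=[N-:6])[n:3]c1>>c1cc(C2CCCC2)[c:1]2[n:4][n:9][n:6][n:3]2c1`

`C[Si](C)(C)Cc1ccc[n:3][c:1]1[N:4]=[N+:9]=[N-:6]>>C[Si](C)(C)Cc1ccc[n:3]2[c:1]1[n:4][n:9][n:6]2`

The two reactions drawn here belong to one class: read from left to right, each is an azide-tetrazole ring closure.

One group separates these two reactions: the cyclopentyl member has a cyclopentyl group on the pyridine ring, and the (trimethylsilyl)methyl member has a (trimethylsilyl)methyl group at that same position. The rest of the two drawings is identical. Each starting molecule is a pyridine with an azide on the ring carbon C1, directly beside the ring nitrogen N3. The azide is a chain of three nitrogens: N4 sits on C1, N9 is the central atom and N6 is the terminal one. In both members, the new bond N3-N6 forms, and no bond is drawn as breaking. C1-N4 gains double-bond character. The cyclopentyl group is a saturated ring of five carbons, joined to the pyridine through one of them. The (trimethylsilyl)methyl group is a methylene carbon that links the pyridine to a silicon bearing three methyl groups. Either group stands on the ring neighbour of C1 other than N3, next to C1 and on neither atom of the new bond. Each product is a five-membered tetrazole ring, with four nitrogens and one carbon, fused to a six-membered ring that still carries the changed group.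

The level B3LYP-D3(BJ)/def2-SVP and the gas phase hold for every barrier here; the two barriers have one kind of zero: the reactant at its lowest located minimum; each structure is optimised at B3LYP-D3(BJ)/def2-SVP, and the harmonic frequencies are computed on it at the same level; no lower barrier is named where the two lie within 1.0 kcal/mol; the free energies are for 298.15 K, each molecule taken as an ideal gas at 1 atm.

For the cyclopentyl member the barrier in electronic energy is 19.5 kcal/mol, for the (trimethylsilyl)methyl member it is 20.0 kcal/mol, a gap of 0.5 kcal/mol: too close to call.

The barriers in free energy are 19.1 kcal/mol for the cyclopentyl member and 20.3 kcal/mol for the (trimethylsilyl)methyl member; the gap is 1.2 kcal/mol, and the lower barrier is the cyclopentyl member's.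

The change from electronic energy to free energy moves the cyclopentyl member's barrier by -0.4 kcal/mol and the (trimethylsilyl)methyl member's by +0.3 kcal/mol; the gap between the two, counted as the (trimethylsilyl)methyl member's barrier less the cyclopentyl member's, changes from +0.5 kcal/mol to +1.2 kcal/mol, by 0.7 kcal/mol.

With 424 pairs of 368 reactions of this class counted, 0.3 kcal/mol is the median size of a barrier's move and 0.1 kcal/mol that of a gap's; eight of ten gaps move by 0.3 kcal/mol or less; among the 82 pairs with a called gap in electronic energy the order is the same in free energy for 79, the other way round for none and too close to call for 3; this pair is one of those counted.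

Should a further pair of this class come up, the gap in free energy is estimated as the gap in electronic energy, plus or minus 0.3 kcal/mol in eight cases of ten; a single barrier is another matter: its median move, 0.3 kcal/mol, is at least twice the gap's, 0.1 kcal/mol; how true the harmonic treatment is lies outside these numbers.

Worked on this pair: a move of 0.7 kcal/mol, beyond the 0.3 kcal/mol that eight of ten keep; in electronic energy the two are too close to call; in free energy the cyclopentyl member has the lower barrier.

How often such an estimate holds was counted on some computed cases of the class; for further cases it may hold less often.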